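Which groups sit on the reacting atoms? The reaction as drawn is `Fc1c(F)c(F)c(/[CH:7]=[S+:6]/[O-:8])c(F)c1F.C[C:5]#[C:9]Br>>C[C:5]1=[C:9](Br)[O:8][S:6][C@H:7]1c1c(F)c(F)c(F)c(F)c1F`. C7 carries a hydrogen and a pentafluorophenyl ring, and it is bonded to S6, which bears O8. In the alkyne, C5 carries a methyl group and C9 a bromine atom.

As drawn, from left to right, this step is a 1,3-dipolar cycloaddition of a sulfine (a thiocarbonyl oxide) to an alkyne.

What changes in the bonds? C7-C5 forms and O8-C9 forms, so a ring of five atoms closes: C5, C9, O8, S6 and C7. C7-S6 drops to a single bond, and C5-C9 is drawn as a double bond in the product.

How high should the climb be? The forecaster reasoned that a sulfine would be a reactive dipole. It thought the alkyne only modestly activated. It expected the bending of the linear alkyne to cost energy. The forecaster judged the polarised alkyne a good match for the dipole, and it expected that match to place the barrier somewhat below the middle of its range.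

What should the step yield? The forecaster reasoned that the new carbon-carbon and carbon-oxygen sigma bonds would outweigh the lost alkyne pi bond and the formal carbon-sulfur double bond. It reasoned that the ring double bond would add to the gain. It thought the weak oxygen-sulfur link and the lost charge separation would temper this. It expected a clearly downhill step.

Now the calculation. The level is ωB97M-V/def2-TZVP//B3LYP-D3(BJ)/def2-SVP in the gas phase and the energies are given in electronic energy, unless something else is named; a barrier is counted from the separated molecules. The step faces a barrier in electronic energy above the separated molecules at ωB97M-V/def2-TZVP//B3LYP-D3(BJ)/def2-SVP in the gas phase that comes to 22.7 kcal/mol. The blind forecast of 20.0 kcal/mol for the barrier in electronic energy above the separated molecules at ωB97M-V/def2-TZVP//B3LYP-D3(BJ)/def2-SVP in the gas phase lies 2.7 kcal/mol under the calculated value.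

Is there a second starting point? The two partners also form a complex. From that minimum the step faces a barrier in electronic energy above the complex of the two partners at ωB97M-V/def2-TZVP//B3LYP-D3(BJ)/def2-SVP in the gas phase that comes to 26.1 kcal/mol. Counted from the complex of the two partners the barrier in electronic energy at B3LYP-D3(BJ)/def2-SVP in the gas phase is 5.7 kcal/mol higher than counted from the separated molecules. Keep basis-set superposition in mind: with a double-zeta basis, partners that sit close use each other's basis functions, so the complex and the saddle point both come out a few kcal/mol too low relative to the separated molecules.

What do other levels make of the same structures? Keeping the structures of the saddle point and of the minima on both sides as B3LYP-D3(BJ)/def2-SVP gave them, the barrier in electronic energy above the separated molecules in the gas phase is 12.6 kcal/mol at B3LYP-D3(BJ)/def2-SVP, 12.6 kcal/mol at PBE0-D3(BJ)/def2-SVP, 17.9 kcal/mol at ωB97X-D/def2-SVP and 22.7 kcal/mol at ωB97M-V/def2-TZVP. Each of these can also be read as a shift from the level that built the structures. In electronic energy in the gas phase, the change from B3LYP-D3(BJ)/def2-SVP to PBE0-D3(BJ)/def2-SVP//B3LYP-D3(BJ)/def2-SVP moves the barrier, counted from the separated molecules, by 0.0 kcal/mol, which counts as about the same; in electronic energy in the gas phase, the change from B3LYP-D3(BJ)/def2-SVP to ωB97X-D/def2-SVP//B3LYP-D3(BJ)/def2-SVP raises the barrier, counted from the separated molecules, by 5.3 kcal/mol.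

Last comes the medium, in two continuum treatments of two solvents. Going from the gas phase to a conductor-like polarizable continuum model of acetonitrile at B3LYP-D3(BJ)/def2-SVP, in electronic energy, raises the barrier, counted from the separated molecules, by 1.8 kcal/mol; going from the gas phase to the SMD (solvation model based on density) continuum model of acetonitrile at B3LYP-D3(BJ)/def2-SVP, in electronic energy, raises the barrier, counted from the separated molecules, by 1.3 kcal/mol. For the other solvent, going from the gas phase to a conductor-like polarizable continuum model of toluene at B3LYP-D3(BJ)/def2-SVP, in electronic energy, raises the barrier, counted from the separated molecules, by 1.1 kcal/mol; going from the gas phase to the SMD (solvation model based on density) continuum model of toluene at B3LYP-D3(BJ)/def2-SVP, in electronic energy, raises the barrier, counted from the separated molecules, by 1.3 kcal/mol.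

Where does the step lead? The step has a -51.6 kcal/mol reaction energy in electronic energy between the minima at the two ends of the path at ωB97M-V/def2-TZVP//B3LYP-D3(BJ)/def2-SVP in the gas phase. It also has a -57.9 kcal/mol reaction energy in electronic energy between the minima at the two ends of the path at B3LYP-D3(BJ)/def2-SVP in the gas phase. The two sides show a -54.9 kcal/mol reaction energy in electronic energy between the separate, relaxed molecules of the two sides at ωB97M-V/def2-TZVP//B3LYP-D3(BJ)/def2-SVP in the gas phase. The blind forecast of -35.0 kcal/mol for the reaction energy in electronic energy between the separate, relaxed molecules of the two sides at ωB97M-V/def2-TZVP//B3LYP-D3(BJ)/def2-SVP in the gas phase lies 19.9 kcal/mol over the calculated value.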